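`C=[C:4](O)/[C:8](N)=[N:2]/C`

The atoms in which the bonds change make a ring of three: C4, C8 and N2. In the reactant `C=[C:4](O)/[C:8](N)=[N:2]/C` this triangle has two sides. C8 is the middle atom. It carries an amino group, it is joined by a single bond to C4, and it is joined by a double bond to N2, which bears a methyl group. C4 in turn carries a hydroxyl group and a terminal methylene group. In the product `C=[C:4](O)[N:2](C)[C-:8]=[NH2+]` the vinyl carbon has moved over to nitrogen. The bond C4-N2 forms, and the bond C8-C4 breaks. C8 stays attached to N2 and keeps its amino nitrogen, now drawn with a positive formal charge, while C8 itself is drawn with a negative one and with two neighbours only. The whole change reads `C=[C:4](O)/[C:8](N)=[N:2]/C>>C=[C:4](O)[N:2](C)[C-:8]=[NH2+]`.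

The drawn structures fix which bonds change. They leave three things open. Where on the path does the transition state lie? How high is it? Do the two bonds at C4 change one after the other, and if so, in which sequence? Two conventions are needed for the answers. For energies, unless something else is named, an energy here is an electronic energy at B3LYP-D3(BJ)/def2-SVP in the gas phase, and a barrier is counted from the minimum at the reactant end of the path. For the state of a bond, by bond order is meant the Wiberg bond order in the IAO basis.

The place to look is the point at which C4 is held by both partners, so that the third side of the triangle is closed while the old side is still there. The calculation finds that at 38% of the stretch of the path in which the bonds change the electronic energy at B3LYP-D3(BJ)/def2-SVP in the gas phase is 75.0 kcal/mol above the minimum at the reactant end of the path, with C4-N2 at 1.67 Å (bond order 0.57), C8-C4 at 1.58 Å (0.74). This point is the top of the path, and the transition state lies at 38% of the stretch of the path in which the bonds change. The height of the step follows from it: the calculation gives a barrier of 75.0 kcal/mol in electronic energy above the minimum at the reactant end of the path at B3LYP-D3(BJ)/def2-SVP in the gas phase. A single-point energy on the same geometries gives a barrier of 75.2 kcal/mol in electronic energy above the minimum at the reactant end of the path at ωB97M-V/def2-TZVP//B3LYP-D3(BJ)/def2-SVP in the gas phase.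

The sequence of the two bonds is the next question. Both involve C4, which exchanges one neighbour for the other within the triangle. According to the calculation, along the path C4-N2 changes before C8-C4. The midpoints of the two changes place this on the path: C4-N2 is half changed at 35% of the stretch of the path in which the bonds change, and C8-C4 is half changed at 54% of that stretch.

What remains is the product end of the stretch. There the thing to look at is the distance from C4 to the carbon it has left, set against its distance to the nitrogen that now holds it, along with the energy at which the molecule stands once the triangle has opened again. The calculation finds that at 100% of the stretch of the path in which the bonds change the electronic energy at B3LYP-D3(BJ)/def2-SVP in the gas phase is 51.7 kcal/mol above the minimum at the reactant end of the path, with C4-N2 at 1.45 Å (bond order 0.96), C8-C4 at 2.14 Å (0.07).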